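In `C[C:1]1=[CH:4][N:3](N)CO1>>C[C@:1]12OC[N@@+:3]1(N)[CH-:4]2`, C1 carries a methyl group and a ring oxygen atom, N3 carries an amino group and a ring methylene group, and C4 carries a single hydrogen. A class here gathers steps in which the same bonds change; in this step a carbon-nitrogen bond forms and a carbon-carbon double bond becomes a single bond; its fellow members are steps that start from one molecule, from a public data set, recomputed here. The sorting looks at the changing bonds and at which of them share an atom, at nothing beyond in the molecule; the members hold up to 10 non-hydrogen atoms. The reactant `C[C:1]1=[CH:4][N:3](N)CO1` is a neutral five-membered ring whose one double bond joins C1 to C4. C4 is also bonded to N3, so C1 and N3 stand one atom apart along that side of the ring, and on the other side the oxygen atom and the methylene carbon link them. N3 has three single bonds and no formal charge. In the step a new bond N3-C1 forms, and C1-C4 drops to a single bond. The product `C[C@@:1]12[CH-:4][N@+:3]1(N)CO2` is bicyclic: a three-membered ring of C1, N3 and C4 shares the N3-C1 bond with a four-membered ring of C1, the oxygen atom, the methylene carbon and N3. N3 now bears a formal positive charge, with C1, C4, the amino nitrogen and the methylene carbon as its neighbours. C4, bonded to C1, N3 and its hydrogen, has a formal negative charge, and C1 has four single bonds, one each to the methyl carbon, the oxygen atom, N3 and C4. C1 and N3 are stereocentres as drawn. The two barriers told here count from the minimum at the reactant end of the path; in this class one molecule passes through the saddle point; all at B3LYP-D3(BJ)/def2-SVP, geometries and harmonic frequencies too, as an ideal gas at 298.15 K and 1 atm. Three terms lead from the electronic barrier to the free energy of activation: zero-point energy, thermal enthalpy, and minus the temperature times the entropy, each as a change. In free energy the barrier of this step reads 77.7 kcal/mol, in electronic energy 81.0 kcal/mol: they differ by the correction, -3.3 kcal/mol. A lone molecule gives up neither its translation nor much of its rotation on the way up, so the entropy term stays small: -0.5 kcal/mol. In the 77 steps counted for this class the median correction is -1.3 kcal/mol, four in five from -2.6 kcal/mol to 0.0 kcal/mol; this step's correction lies under that range. An estimate for a further step of the class: its electronic barrier with 1.3 kcal/mol taken off, give or take 1.3 kcal/mol; at least four counted steps in five bear that out. On this step the rule predicts 79.7 kcal/mol, the calculation finds 77.7 kcal/mol, 2.0 kcal/mol away, outside the margin.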